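Exam question: trace the step `N#Cc1ccc([S@:4]([CH2:7][CH:1]=[CH2:9])=[O:3])cc1>>N#Cc1ccc([S:4][O:3][CH2:9][CH:1]=[CH2:7])cc1` along its path, from the reactant end to the product end, and say where the transition state lies and how the bonds change.

The ring of atoms in which the bonds change has five members: S4, O3, C9, C1 and C7. As drawn, from left to right, this step is a [2,3]-sigmatropic rearrangement of an allylic sulfoxide or selenoxide (the Mislow-Evans type). Of these five atoms, S4 and O3 are the heteroatoms, and C7, C1 and C9 are the three carbons of the allyl unit. In the reactant, S4 carries O3, the aryl ring with its cyano group in the para position, and C7. C7 is joined to C1, and C1 is doubly bonded to C9. In the product, O3 stands between S4 and C9, C9 is singly bonded to C1, and the double bond lies between C1 and C7. The chirality mark on S4 in the reactant is gone in the product, where S4 has two neighbours: O3 and the aryl ring. So C9-O3 forms and C7-S4 breaks. In the same step, C1-C7 rises to a double bond, C9-C1 drops to a single bond, and S4-O3 drops to a single bond. The aryl ring and its cyano group stay as drawn on both sides. The path has a single stage.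

For what comes next, the level is B3LYP-D3(BJ)/def2-SVP in the gas phase and the energies are given in electronic energy, unless something else is named; a barrier is counted from the minimum at the reactant end of the path. Bond orders are Wiberg bond orders in the IAO basis.

Along the climb the bonds to read are C9-O3 and C7-S4. At 25% of the stretch of the path in which the bonds change the electronic energy at B3LYP-D3(BJ)/def2-SVP in the gas phase is 7.7 kcal/mol above the minimum at the reactant end of the path, with C9-O3 at 2.43 Å (bond order 0.14), C7-S4 at 2.22 Å (0.55).

Do C9-O3 and C7-S4 change together or one after the other? Along the path C9-O3 lags behind C7-S4. C7-S4 reaches half of its change at 43% of the stretch of the path in which the bonds change. For the new bond, C9-O3 reaches half of its change at 65% of that stretch.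

Which point of the path carries the transition state? The transition state lies at 51% of that stretch. How far have the bond changes come there? Judged by how far the bond changes have come at the transition state, 45% on average (under 40% early, over 60% late), the transition state is central; the per cent of the stretch says where it lies on the way, which is another measure.

The same two bonds, C9-O3 and C7-S4, are the ones to read at this place. At 51% of the stretch of the path in which the bonds change the electronic energy at B3LYP-D3(BJ)/def2-SVP in the gas phase is 10.7 kcal/mol above the minimum at the reactant end of the path, with C9-O3 at 2.14 Å (bond order 0.32), C7-S4 at 2.48 Å (0.33). Which of the two has come further at the transition state? At the transition state, C9-O3 is less advanced than C7-S4.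

How high is the barrier to this place? The calculation gives a barrier in electronic energy above the minimum at the reactant end of the path at B3LYP-D3(BJ)/def2-SVP in the gas phase that comes to 10.7 kcal/mol. Beside it stands a barrier in electronic energy above the minimum at the reactant end of the path at ωB97M-V/def2-TZVP//B3LYP-D3(BJ)/def2-SVP in the gas phase that comes to 23.0 kcal/mol.

At 51% of the stretch of the path in which the bonds change the path is not yet at its end: the energy there lies 21.8 kcal/mol above the minimum at the product end of the path. The step has a reaction energy in electronic energy between the minima at the two ends of the path at B3LYP-D3(BJ)/def2-SVP in the gas phase that comes to -11.1 kcal/mol. A basis as small as def2-SVP describes oxidised sulfur poorly. On the same geometries the more reliable ωB97M-V/def2-TZVP gives this step a reaction energy of -1.1 kcal/mol. By experiment, the equilibrium between an allylic sulfoxide and its sulfenate usually lies on the side of the sulfoxide.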